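`[CH:2]#[N+:1][O-:9].c1coc([CH:8]=[O:3])n1>>c1coc([C@H:8]2[O:9][N:1]=[CH:2][O:3]2)n1`

`Cl[C:2]#[N+:1][O-:9].c1coc([CH:8]=[O:3])n1>>Cl[C:2]1=[N:1][O:9][C@H:8](c2ncco2)[O:3]1`

One class holds both reactions shown: taken from left to right as drawn, either one is a 1,3-dipolar cycloaddition of a nitrile oxide to a carbonyl group.

The single change between the two structures is the group on C2: the hydrogen member carries a hydrogen atom there, the chloro member a chlorine atom. On the left-hand side of each reaction stand two molecules: the nitrile oxide, with C2 triply bonded to N1 and N1 singly bonded to O9, and an oxazole ring bearing an aldehyde group, whose carbon C8 is doubly bonded to O3. N1 carries a formal positive charge and O9 a formal negative one. On the right-hand side stands one molecule, free of formal charges, in which a new five-membered ring of C2, N1, O9, C8 and O3 carries the oxazole ring on C8. In both reactions the new bonds are C2-O3 and O9-C8. C2-N1 drops to a double bond, and O3-C8 drops to a single bond. No pair of atoms bonded on the left-hand side is parted on the right-hand side. C8 is drawn as a stereocentre on the right-hand side. The changed group sits directly on C2, an atom whose bonds change, on each side: on the nitrile oxide carbon at the left and on the ring carbon between N1 and O3 at the right.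

Both reaction energies are defined alike: the difference between the separate, relaxed molecules of the two sides, with the left-hand side subtracted; lower means further towards the negative; at 1.0 kcal/mol or less apart, two reaction energies are too close to call; neither the kind of energy nor the level changes: each number is an electronic reaction energy at B3LYP-D3(BJ)/def2-SVP; the structures of reactants and products were optimised once, in the gas phase, and both media use them. In the gas phase the reaction energy of the hydrogen member is -28.9 kcal/mol and that of the chloro member -36.2 kcal/mol; the difference comes to 7.3 kcal/mol, and the lower value belongs to the chloro member. Taken in a conductor-like polarizable continuum model of acetonitrile, the reaction energy is -26.6 kcal/mol in the hydrogen member's case and -33.6 kcal/mol in the chloro member's: a difference of 7.0 kcal/mol, and the chloro member lies lower. The difference, the chloro member's reaction energy less the hydrogen member's, is itself a reaction energy: that of a formal exchange, the chloro member's reaction run forwards and the hydrogen member's run backwards. As the medium changes, the hydrogen member's reaction energy shifts by +2.3 kcal/mol, the chloro member's by +2.6 kcal/mol: the difference goes from -7.3 kcal/mol to -7.0 kcal/mol, a change of 0.3 kcal/mol. The count for this class covers 42 pairs built from 42 reactions: a pair's difference changes by a median of 0.4 kcal/mol, against 2.7 kcal/mol for a reaction energy alone, both as sizes; in eight pairs out of ten the change is 0.7 kcal/mol or less; a lower member is named in the gas phase in 40 pairs; in the conductor-like model of acetonitrile that member stays lower in 37, gives way in none, and the call is too close in 3; this pair was itself counted. Looking ahead to the next pair of this class, carry the difference in the gas phase over unchanged; eight times out of ten the difference in the conductor-like model of acetonitrile lies within 0.7 kcal/mol of that; in 37 of the 40 ranked pairs the lower member stays the same; single reaction energies are shifted at least twice as much, 2.7 kcal/mol against 0.4 kcal/mol in the median; what is measured is the change of medium, not the error of the continuum model. This pair: a change of 0.3 kcal/mol in the difference, within the 0.7 kcal/mol that covers eight pairs in ten; and the chloro member keeps the lower reaction energy from the gas phase to the conductor-like model of acetonitrile.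

How often such an estimate holds was counted on some computed cases of the class; for further cases it may hold less often.

With the geometries unchanged, a better level, ωB97M-V/def2-TZVP, gives gas-phase reaction energies of -37.1 kcal/mol for the hydrogen member and -45.7 kcal/mol for the chloro member.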